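The question is which bonds each of the four rival paths makes when the diene `Cl/[CH:1]=[CH:7]\[CH:6]=[CH2:9]` meets the aldehyde `FC(F)[CH:8]=[O:3]`, how high each barrier stands, and what sets the transition states apart.

All four paths start from these same two molecules and all four close a ring. They differ in which end of the diene goes to which atom of the carbonyl group, and in the name of the transition state, endo or exo. C1 carries the chlorine, and C8 carries the difluoromethyl group. The meta orientation is drawn as `Cl/[CH:1]=[CH:7]\[CH:6]=[CH2:9].FC(F)[CH:8]=[O:3]>>FC(F)[C@@H:8]1[CH2:9][CH:6]=[CH:7][C@@H:1](Cl)[O:3]1`. Here C9-C8 forms and C1-O3 forms, so C1 ends up bonded to the ring oxygen. The ortho orientation is drawn as `Cl/[CH:1]=[CH:7]\[CH:6]=[CH2:9].FC(F)[CH:8]=[O:3]>>FC(F)[C@H:8]1[C@@H:1](Cl)[CH:7]=[CH:6][CH2:9][O:3]1`. Here C1-C8 forms and C9-O3 forms, so C1 ends up bonded to C8. Each orientation comes in an endo and an exo form, with the same new bonds and products that differ in configuration. The endo meta path ends in `FC(F)[C@@H:8]1[CH2:9][CH:6]=[CH:7][C@@H:1](Cl)[O:3]1`, the exo meta path in `FC(F)[C@H:8]1[CH2:9][CH:6]=[CH:7][C@@H:1](Cl)[O:3]1`, the endo ortho path in `FC(F)[C@@H:8]1[O:3][CH2:9][CH:6]=[CH:7][C@H:1]1Cl` and the exo ortho path in `FC(F)[C@@H:8]1[O:3][CH2:9][CH:6]=[CH:7][C@@H:1]1Cl`. Each product is a six-membered ring holding one oxygen. On all four paths C8-O3 drops to a single bond, C9-C6 and C7-C1 drop to single bonds, and C6-C7 rises to a double bond.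

Three things are open. How far have the two new bonds come at each transition state? How high is each barrier? Does one path stand clear of the others?

Each transition state holds a ring of six reacting atoms. The bond orders are of Wiberg's kind, in the IAO basis, at B3LYP-D3(BJ)/def2-SVP. Starting on the meta side, the optimised geometry has 2.07 Å for C9-C8 and 2.07 Å for C1-O3 at the transition state of the endo meta path. C9-C8 stands at 45% of its change in bond order, and C1-O3 stands at 30% of its change in bond order. At the transition state of the endo meta path, C9-C8 is further along than C1-O3. Crossing to the ortho side, the saddle point shows 2.10 Å for C1-C8 and 2.06 Å for C9-O3 at the transition state of the exo ortho path. C1-C8 stands at 43% of its change in bond order, and C9-O3 stands at 35% of its change in bond order. Staying on the ortho side, the optimised structure has 2.06 Å for C1-C8 and 2.08 Å for C9-O3 at the transition state of the endo ortho path. C1-C8 stands at 46% of its change in bond order, and C9-O3 stands at 33% of its change in bond order. Back on the meta side, the geometry has 2.10 Å for C9-C8 and 2.06 Å for C1-O3 at the transition state of the exo meta path. C9-C8 stands at 44% of its change in bond order, and C1-O3 stands at 31% of its change in bond order. The transition state is early in all four paths.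

The heights come next. Unless the sentence names something else, read every energy as electronic energy at ωB97M-V/def2-TZVP on geometries from B3LYP-D3(BJ)/def2-SVP in the gas phase and every barrier as measured from the separated molecules. The calculation gives a 24.8 kcal/mol barrier in electronic energy above the separated molecules at ωB97M-V/def2-TZVP//B3LYP-D3(BJ)/def2-SVP in the gas phase on the endo meta path. Next comes a 27.7 kcal/mol barrier in electronic energy above the separated molecules at ωB97M-V/def2-TZVP//B3LYP-D3(BJ)/def2-SVP in the gas phase on the exo ortho path. Then stands a 25.4 kcal/mol barrier in electronic energy above the separated molecules at ωB97M-V/def2-TZVP//B3LYP-D3(BJ)/def2-SVP in the gas phase on the endo ortho path. The set is completed by a 26.3 kcal/mol barrier in electronic energy above the separated molecules at ωB97M-V/def2-TZVP//B3LYP-D3(BJ)/def2-SVP in the gas phase on the exo meta path.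

Does one path stand clear? In the computed energies, the barrier in electronic energy above the separated molecules at ωB97M-V/def2-TZVP//B3LYP-D3(BJ)/def2-SVP in the gas phase of the endo meta path and that of the endo ortho path lie 0.6 kcal/mol apart, which counts as about the same. The endo meta path and the endo ortho path lie too close to name a winner.

How do the endo and exo barriers compare within each orientation? On the ortho side, the barrier in electronic energy above the separated molecules at ωB97M-V/def2-TZVP//B3LYP-D3(BJ)/def2-SVP in the gas phase on the endo ortho path, 25.4 kcal/mol, is lower than that on the exo ortho path, 27.7 kcal/mol. On the meta side, the barrier in electronic energy above the separated molecules at ωB97M-V/def2-TZVP//B3LYP-D3(BJ)/def2-SVP in the gas phase on the endo meta path, 24.8 kcal/mol, is lower than that on the exo meta path, 26.3 kcal/mol. Across the two orientations, the barrier in electronic energy above the separated molecules at ωB97M-V/def2-TZVP//B3LYP-D3(BJ)/def2-SVP in the gas phase on the endo ortho path, 25.4 kcal/mol, and that on the exo meta path, 26.3 kcal/mol, are about the same. The highest barrier in electronic energy above the separated molecules at ωB97M-V/def2-TZVP//B3LYP-D3(BJ)/def2-SVP in the gas phase in the series is 27.7 kcal/mol, on the exo ortho path.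

Now the reaction energies. In rising order of the reaction energy in electronic energy between the separate, relaxed molecules of the two sides at ωB97M-V/def2-TZVP//B3LYP-D3(BJ)/def2-SVP in the gas phase: the endo meta path, -38.2 kcal/mol; the exo meta path, -33.1 kcal/mol, and the exo ortho path, -32.8 kcal/mol, about the same; the endo ortho path, -31.5 kcal/mol. Does the reaction energy go along with the barrier here? Among the four paths, in two of the three pairs that differ in both, the lower barrier in electronic energy above the separated molecules at ωB97M-V/def2-TZVP//B3LYP-D3(BJ)/def2-SVP in the gas phase goes with the lower reaction energy between the separate, relaxed molecules of the two sides, in the other one with the higher: the two do not go one way together; in one further pair the barrier differs though the reaction energy does not.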